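The azide `CS(=O)(=O)[N:1]=[N+:9]=[N-:3]` carries a methylsulfonyl group on N1, while N9 stands in the middle of the nitrogen chain and N3 stands bare at its end. The alkyne `CC(C)C[C:5]#[CH:7]` has an isobutyl group on C5 and a hydrogen on C7. These are the atoms that the drawn reaction joins:

`CS(=O)(=O)[N:1]=[N+:9]=[N-:3].CC(C)C[C:5]#[CH:7]>>CC(C)C[c:5]1[n:1](S(C)(=O)=O)[n:9][n:3][cH:7]1`

As drawn, from left to right, this step is a 1,3-dipolar cycloaddition of an azide to an alkyne.

Which bonds are new? N1-C5 and N3-C7 both form. The product `CC(C)C[c:5]1[cH:7][n:3][n:9][n:1]1S(C)(=O)=O` therefore has a ring of five atoms: N1, N9, N3, C7 and C5. The methylsulfonyl group stays on N1, the isobutyl group stays on C5, and C7 keeps its hydrogen.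

The drawing settles the connectivity and leaves the energy open. How high is the saddle point between these two ends, and does one number describe it? A barrier needs a stated reference before it can be quoted. The level is ωB97M-V/def2-TZVP//B3LYP-D3(BJ)/def2-SVP in the gas phase, the energies are given in electronic energy and a barrier is counted from the separated molecules, unless something else is named.

On that footing, the saddle point lies at a barrier of 17.1 kcal/mol above the separated molecules, in electronic energy at ωB97M-V/def2-TZVP//B3LYP-D3(BJ)/def2-SVP in the gas phase.

Does that number stay the same when the geometries stay fixed and the energy method changes? The barrier in electronic energy above the separated molecules in the gas phase, always with the saddle point and the minima on both sides as optimised at B3LYP-D3(BJ)/def2-SVP, comes to 10.0 kcal/mol at B3LYP-D3(BJ)/def2-SVP, 8.8 kcal/mol at B3LYP-D3(BJ)/6-31G(d), 10.4 kcal/mol at PBE0-D3(BJ)/def2-SVP, 19.2 kcal/mol at ωB97X-D/def2-TZVP and 17.1 kcal/mol at ωB97M-V/def2-TZVP.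

How far does each change move the barrier away from the value at the level of the geometries? Start with the change of basis set alone: in electronic energy in the gas phase, the change from B3LYP-D3(BJ)/def2-SVP to B3LYP-D3(BJ)/6-31G(d)//B3LYP-D3(BJ)/def2-SVP lowers the barrier, counted from the separated molecules, by 1.2 kcal/mol. Then comes a change of functional on the same basis set: in electronic energy in the gas phase, the change from B3LYP-D3(BJ)/def2-SVP to PBE0-D3(BJ)/def2-SVP//B3LYP-D3(BJ)/def2-SVP moves the barrier, counted from the separated molecules, by 0.4 kcal/mol: the two values count as about the same. The third change replaces both functional and basis set: in electronic energy in the gas phase, the change from B3LYP-D3(BJ)/def2-SVP to ωB97X-D/def2-TZVP//B3LYP-D3(BJ)/def2-SVP raises the barrier, counted from the separated molecules, by 9.2 kcal/mol.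

One question remains: where does the step lead once the ring has closed?

The step has a -60.9 kcal/mol reaction energy between the minima at the two ends of the path, in electronic energy at ωB97M-V/def2-TZVP//B3LYP-D3(BJ)/def2-SVP in the gas phase.

The step also has a -60.0 kcal/mol reaction energy between the minima at the two ends of the path, in electronic energy at B3LYP-D3(BJ)/def2-SVP in the gas phase.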